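`C/[N+:2]([O-:7])=[CH:8]/c1cccs1.NC(=O)[CH:9]=[CH2:4]`

Two bonds have to be made, C8-C9 and O7-C4, and you can read both off the reaction as drawn: `C/[N+:2]([O-:7])=[CH:8]/c1cccs1.NC(=O)[CH:9]=[CH2:4]>>C[N:2]1[O:7][CH2:4][C@@H:9](C(N)=O)[C@@H:8]1c1cccs1`. Now look at the left side. N2 carries the positive charge, O7 carries the negative one, and C8 holds the thiophene ring. In the second partner, C9 bears the carbamoyl group and C4 is a methylene end. What about bonds to break? On the drawing, C8-N2 drops to a single bond and C9-C4 drops to a single bond. N2, O7, C4, C9 and C8 close into a ring of five atoms, and the two formal charges are gone. The step drawn here, read from left to right, is a 1,3-dipolar cycloaddition of a nitrone to an alkene. The transition state on this path is endo, with the amide carbonyl group s-cis to the C9-C4 double bond.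

So what do you want to know? How high is the barrier of this step? How many different numbers can one and the same saddle point carry, and how far apart do they stand? And where does the step end?

Before any value, you need the ground rules. The setting, unless another is named: electronic energy, ωB97M-V/def2-TZVP//B3LYP-D3(BJ)/def2-SVP, the gas phase, with a barrier measured from the complex of the two partners. For this saddle point the calculation finds an 18.4 kcal/mol barrier in electronic energy above the complex of the two partners at ωB97M-V/def2-TZVP//B3LYP-D3(BJ)/def2-SVP in the gas phase.

Is that the whole story? Let us walk through the kinds of energy one at a time, beginning with the vibrations. Zero-point energy is the vibrational energy that every molecule keeps even in its lowest state. With that term included, you arrive at a 19.1 kcal/mol barrier in electronic energy with zero-point energy above the complex of the two partners at ωB97M-V/def2-TZVP//B3LYP-D3(BJ)/def2-SVP in the gas phase. What about enthalpy? Here you get a 17.9 kcal/mol barrier in enthalpy above the complex of the two partners at ωB97M-V/def2-TZVP//B3LYP-D3(BJ)/def2-SVP in the gas phase.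

Now turn to free energy, with every vibration treated as harmonic. The saddle point then stands at a 21.4 kcal/mol barrier in free energy (harmonic, 1 atm) above the complex of the two partners at ωB97M-V/def2-TZVP//B3LYP-D3(BJ)/def2-SVP in the gas phase. Make the same comparison with the functional of the geometries, and the barrier, counted from the complex of the two partners, rises by 3.0 kcal/mol when free energy (harmonic, 1 atm) takes the place of electronic energy at B3LYP-D3(BJ)/def2-SVP in the gas phase. What if you handle the low modes differently? The Grimme treatment gives you a 20.7 kcal/mol barrier in free energy (low modes after Grimme, 1 atm) above the complex of the two partners at ωB97M-V/def2-TZVP//B3LYP-D3(BJ)/def2-SVP in the gas phase.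

And the standard state? Change it, and the harmonic treatment gives a 21.4 kcal/mol barrier in free energy (harmonic, 1 M) above the complex of the two partners at ωB97M-V/def2-TZVP//B3LYP-D3(BJ)/def2-SVP in the gas phase. The Grimme treatment, with that same change, leaves you with a 20.7 kcal/mol barrier in free energy (low modes after Grimme, 1 M) above the complex of the two partners at ωB97M-V/def2-TZVP//B3LYP-D3(BJ)/def2-SVP in the gas phase.

Where does the step lead? It shows a -8.7 kcal/mol reaction energy in electronic energy between the minima at the two ends of the path at B3LYP-D3(BJ)/def2-SVP in the gas phase. It also has a -17.8 kcal/mol reaction energy in electronic energy between the minima at the two ends of the path at ωB97M-V/def2-TZVP//B3LYP-D3(BJ)/def2-SVP in the gas phase.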